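`O=[S:6]1(=O)[CH2:3][CH:8]=[C:9](C(F)(F)F)[C@@H:2]1c1ccccc1`

Bonds C3-S6 and C2-S6 stand in the ring of the reactant: what becomes of them in `O=[S:6]1(=O)[CH2:3][CH:8]=[C:9](C(F)(F)F)[C@@H:2]1c1ccccc1>>O=[S:6]=O.FC(F)(F)/[C:9]([CH:8]=[CH2:3])=[CH:2]/c1ccccc1`, and how high is the barrier of this step?

The step drawn here, read from left to right, is a cheletropic loss of sulfur dioxide from a 3-sulfolene to a diene.

C3-S6 and C2-S6 break, and these are the two bonds that break. The reaction makes no bond between atoms that are unbonded in the reactant. The reactant `O=[S:6]1(=O)[CH2:3][CH:8]=[C:9](C(F)(F)F)[C@@H:2]1c1ccccc1` has a five-membered ring of S6, C3, C8, C9 and C2. S6 is a sulfur atom that bears two doubly bonded oxygens besides its two ring carbons, and it leaves with these oxygens as sulfur dioxide, `O=[S:6]=O`. C3 is a methylene carbon between S6 and C8. C8 bears one hydrogen and is doubly bonded to C9. C9 carries the trifluoromethyl group and has C2 as its other ring neighbour. C2 bears one hydrogen and a phenyl group, and it is the one stereocentre of the reactant. The two carbons that part from sulfur differ as drawn: C3 carries two hydrogens, C2 a hydrogen and the phenyl group. C3-C8 rises to a double bond, C9-C2 rises to a double bond, and C8-C9 drops to a single bond. The open-chain product `[CH2:3]=[CH:8]/[C:9](=[CH:2]\c1ccccc1)C(F)(F)F` is a diene with a methylene end at C3 and the trifluoromethyl group on the inner carbon C9. C2 is no longer a stereocentre, and across C9-C2 the phenyl group stands trans to the trifluoromethyl group.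

Barriers from the reactant at its lowest located minimum, in electronic energy, in the gas phase, on geometries optimised at B3LYP-D3(BJ)/def2-SVP.

This step's barrier reads 19.5 kcal/mol at B3LYP/def2-SVP and 19.6 kcal/mol at B3LYP-D3(BJ)/def2-SVP, a move by +0.1 kcal/mol.

The 477 steps of its class computed alike show 0.0 kcal/mol in the median for that change, eight of ten between -1.0 kcal/mol and +1.1 kcal/mol: this step lies inside that span.

Between B3LYP/def2-SVP and B3LYP-D3(BJ)/def2-SVP the class's median move is small, 0.0 kcal/mol: on a next step of this class computed alike it is the allowance that counts: 1.1 kcal/mol around the barrier at B3LYP/def2-SVP with the median added, as in eight of ten or more of these steps.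

Held against this step: the sum, 19.5 kcal/mol, lies 0.1 kcal/mol from the barrier at B3LYP-D3(BJ)/def2-SVP, 19.6 kcal/mol: inside the allowance. This step's barrier is better taken from ωB97M-V/def2-TZVP, which on the same geometries gives 34.4 kcal/mol.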